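What does "the barrier" of the step `F/[CH:4]=[CH:9]/[CH:3]=[CH2:6].C1CC([CH:2]=[O:5])C1>>F[C@H:4]1[CH:9]=[CH:3][CH2:6][O:5][C@H:2]1C1CCC1` mean, and which numbers belong to it?

Two bonds have to be made: C4-C2 forms and C6-O5 forms. No atom leaves either molecule, and what gives way is bond order. C2-O5 drops to a single bond, C4-C9 drops to a single bond and C3-C6 drops to a single bond, while C9-C3 rises to a double bond. C4 and C6 are the two ends of the diene; C2 and O5 are the carbon and oxygen of the aldehyde group. Fluorine stands on C4 and the cyclobutyl group on C2. The new ring of the product runs through C4, C9, C3, C6, O5 and C2. The step drawn here, read from left to right, is a hetero-Diels-Alder reaction of a diene with a heterodienophile. At the transition state the reacting atoms form a ring of six atoms, and the shape is endo, with cyclobutyl as the reference group.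

From where is the barrier counted, and how high is it from each starting point? What becomes of the number when the same geometries are taken to other levels? Where does the step lead?

The separated molecules give the first count. The convention for that count is this: unless the sentence names something else, read every energy as electronic energy at ωB97M-V/def2-TZVP on geometries from B3LYP-D3(BJ)/def2-SVP in the gas phase and every barrier as measured from the separated molecules. On this convention the step has a barrier of 26.1 kcal/mol at ωB97M-V/def2-TZVP//B3LYP-D3(BJ)/def2-SVP in the gas phase, in electronic energy, above the separated molecules.

The two partners also form a complex, a minimum at the reactant end of the path, and that minimum offers a second starting point. On that count the step has a barrier of 28.6 kcal/mol at ωB97M-V/def2-TZVP//B3LYP-D3(BJ)/def2-SVP in the gas phase, in electronic energy, above the complex of the two partners. The gap between the two starting points is a question of its own. Counted from the complex of the two partners the barrier in electronic energy at B3LYP-D3(BJ)/def2-SVP in the gas phase is 3.9 kcal/mol higher than counted from the separated molecules. Keep basis-set superposition in mind: with a double-zeta basis, partners that sit close use each other's basis functions, so the complex and the saddle point both come out a few kcal/mol too low relative to the separated molecules.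

The next question concerns the level of theory, with the structures left as they are. Keeping the structures of the saddle point and of the minima on both sides as B3LYP-D3(BJ)/def2-SVP gave them, the barrier in electronic energy above the separated molecules in the gas phase is 20.2 kcal/mol at B3LYP-D3(BJ)/def2-SVP, 21.6 kcal/mol at M06-2X/6-31G(d), 26.2 kcal/mol at ωB97X-D/6-311+G(d,p), 27.7 kcal/mol at ωB97X-D/def2-TZVP and 26.1 kcal/mol at ωB97M-V/def2-TZVP. Each of the other levels has its own shift. Set against B3LYP-D3(BJ)/def2-SVP, M06-2X/6-31G(d)//B3LYP-D3(BJ)/def2-SVP raises the barrier, counted from the separated molecules, by 1.4 kcal/mol; both barriers are in electronic energy in the gas phase. In the same way, set against B3LYP-D3(BJ)/def2-SVP, ωB97X-D/6-311+G(d,p)//B3LYP-D3(BJ)/def2-SVP raises the barrier, counted from the separated molecules, by 6.0 kcal/mol; both barriers are in electronic energy in the gas phase. Likewise, set against B3LYP-D3(BJ)/def2-SVP, ωB97X-D/def2-TZVP//B3LYP-D3(BJ)/def2-SVP raises the barrier, counted from the separated molecules, by 7.5 kcal/mol; both barriers are in electronic energy in the gas phase.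

Last comes the end of the path. The step has a reaction energy of -19.1 kcal/mol at B3LYP-D3(BJ)/def2-SVP in the gas phase, in electronic energy, between the minima at the two ends of the path. It also has a reaction energy of -21.2 kcal/mol at ωB97M-V/def2-TZVP//B3LYP-D3(BJ)/def2-SVP in the gas phase, in electronic energy, between the minima at the two ends of the path.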